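`N#C[C:6]#[N+:5][O-:9].CS[CH:7]=[CH2:8]`

Five atoms carry every change in this step: C6, N5 and O9 of `N#C[C:6]#[N+:5][O-:9]`, and C7 and C8 of `CS[CH:7]=[CH2:8]`. At the saddle point these reacting atoms form a ring of five atoms. Read from the drawn structures, C6-C7 forms and O9-C8 forms. C6-N5 drops to a double bond, and C7-C8 drops to a single bond. The cyano group stays on C6, the methylthio group stays on C7, and C8 is the methylene end that becomes bonded to oxygen. The result is `CS[C@@H:7]1[C:6](C#N)=[N:5][O:9][CH2:8]1`.

What has to be known before any barrier is quoted? The origin of the structures comes before all else. The saddle point and the minima on both sides of it were optimised at B3LYP-D3(BJ)/def2-SVP in the gas phase. The two remaining levels are single points on those same structures. The convention has to be fixed as well: energies are given in electronic energy at B3LYP-D3(BJ)/def2-SVP in the gas phase, unless something else is named, and a barrier is counted from the separated molecules.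

How high is the climb at the geometry's own level? The calculation finds a 10.5 kcal/mol barrier in electronic energy above the separated molecules at B3LYP-D3(BJ)/def2-SVP in the gas phase. What does a change of basis set alone give? The single points yield a 12.3 kcal/mol barrier in electronic energy above the separated molecules at B3LYP-D3(BJ)/def2-TZVP//B3LYP-D3(BJ)/def2-SVP in the gas phase. And what comes of a change of method as well? Here the answer is a 14.5 kcal/mol barrier in electronic energy above the separated molecules at ωB97M-V/def2-TZVP//B3LYP-D3(BJ)/def2-SVP in the gas phase.

A sceptic also asks what lies on the product side. In the same order of levels, the computed values are a reaction energy in electronic energy between the separate, relaxed molecules of the two sides at B3LYP-D3(BJ)/def2-SVP in the gas phase that comes to -42.9 kcal/mol. Next comes a reaction energy in electronic energy between the separate, relaxed molecules of the two sides at B3LYP-D3(BJ)/def2-TZVP//B3LYP-D3(BJ)/def2-SVP in the gas phase that comes to -39.5 kcal/mol. The third value is a reaction energy in electronic energy between the separate, relaxed molecules of the two sides at ωB97M-V/def2-TZVP//B3LYP-D3(BJ)/def2-SVP in the gas phase that comes to -52.1 kcal/mol.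

By how much does each single-point level shift the barrier of this one saddle point? Set against B3LYP-D3(BJ)/def2-SVP, B3LYP-D3(BJ)/def2-TZVP//B3LYP-D3(BJ)/def2-SVP raises the barrier, counted from the separated molecules, by 1.7 kcal/mol, both in electronic energy in the gas phase. Set against B3LYP-D3(BJ)/def2-SVP, ωB97M-V/def2-TZVP//B3LYP-D3(BJ)/def2-SVP raises the barrier, counted from the separated molecules, by 3.9 kcal/mol, both in electronic energy in the gas phase.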